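`Cl[C:9]([CH:4]=[C:7]=[O:2])=[O:3].C[C:8](c1cccc([N+](=O)[O-])c1)=[O:10]`

O3-C8 and C7-O10 are the two bonds that have to be made in `Cl[C:9]([CH:4]=[C:7]=[O:2])=[O:3].C[C:8](c1cccc([N+](=O)[O-])c1)=[O:10]>>C[C@:8]1(c2cccc([N+](=O)[O-])c2)[O:3][C:9](Cl)=[CH:4][C:7](=[O:2])[O:10]1`. The step drawn here, read from left to right, is a [4+2] cycloaddition of an alpha-oxoketene with a carbonyl compound to a 1,3-dioxin-4-one.

What are the two molecules? The left one is a chain of three carbons. At one end stands the ketene carbon C7, with a double bond to O2 and a double bond to C4. C4 bears one hydrogen. At the other end stands C9, an acid chloride carbon with a chlorine and a double bond to O3. The right one is a ketone: C8 carries a methyl group, a double bond to O10, and a phenyl ring with a nitro group meta to C8.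

Which atoms meet? O3 of the acid chloride end bonds to C8 of the ketone, and O10 of the ketone bonds to C7 of the ketene.

And which bonds have to be broken? None outright: you lose no atom from either molecule, and the changes elsewhere are changes of bond order. O3-C9 drops to a single bond. C8-O10 drops to a single bond, and so does C4-C7. C9-C4 rises to a double bond. O2 is drawn with a double bond to C7 on both sides of the arrow.

What is new in the product? A six-membered ring of C8, O3, C9, C4, C7 and O10. C9 bears the chlorine on its new double bond to C4, C7 is now the carbon of an ester group, and C8 carries two ring oxygens beside its methyl and aryl groups.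

Counted from the complex of the two partners: electronic energies, gas phase, geometries from B3LYP-D3(BJ)/def2-SVP throughout. The two molecules first bind to a complex that lies 5.9 kcal/mol below them at M06-2X/def2-TZVP; from the separated molecules the saddle point stands at 6.8 kcal/mol: the barriers here count from the complex, where the climb starts. Between M06-2X/def2-TZVP and ωB97M-V/def2-TZVP this step's barrier moves by -0.8 kcal/mol: from 12.7 kcal/mol to 11.9 kcal/mol. Among the 248 steps of its class computed alike the median move is -1.1 kcal/mol; between -1.5 kcal/mol and -0.7 kcal/mol lie eight of ten: this step lies inside that span. In eight of ten or more of these steps the class's median, added to the barrier at M06-2X/def2-TZVP, gave the barrier at ωB97M-V/def2-TZVP to within 0.4 kcal/mol: on a next step of the class computed alike allow for that much. For this step too the sum came within the allowance: 11.6 kcal/mol, 0.3 kcal/mol from its barrier at ωB97M-V/def2-TZVP; taken as it is, the barrier at M06-2X/def2-TZVP misses that at ωB97M-V/def2-TZVP by 0.8 kcal/mol; this step is itself among the 248 steps counted.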